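`ClC=[C:1]=[O:9].C[C:7](F)=[C:2]=O`

The forecaster's first thought on seeing these two structures was that C7 should attack C1 the way an enolate carbon would. What exactly are you looking at? The step drawn here, read from left to right, is a [2+2] cycloaddition of two ketenes to a 4-alkylidene beta-lactone (the diketene type). Partner A is `[O:9]=[C:1]=CCl`, which bears C1 and O9, and partner B is `C[C:7](F)=[C:2]=O`, which bears C2 and C7. Read the drawing with me. C7 carries the methyl group and the fluorine, and C2 is the central carbon of that ketene. C1 is the central carbon of the other ketene, with O9 on it and the chlorine on the neighbouring carbon. Two bonds must form, C7-C1 and C2-O9. The product is drawn with a four-membered ring.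

How would a mind get from there to a ring? The forecaster reasoned that negative charge would gather on O9 and that O9 would then swing onto C2. What should that mean for the lengths at the saddle point? It expected C7-C1 to be past the halfway point of its formation, and it expected C2-O9 to be still long. And the look of the transition state as a whole? The forecaster judged that this contrast between C7-C1 and C2-O9 would put it in the middle of the path, neither early nor late. Then the height. The forecaster thought the methyl group and the fluorine would roughly balance. The chlorine should lower the barrier a little against a plain ketene pair. The forecaster argued that the forming quaternary carbon and the four-membered ring would push the barrier up.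

Now open the optimised structure, and take things one at a time, the way you would with a pencil. Start with the forming C7-C1 bond. The calculation has C7-C1 measuring 1.98 Å at the transition state. The forecast of 2.05 Å for C7-C1 is 0.07 Å longer than the calculated value and counts as a hit. What about the second bond? The same saddle point has C2-O9 measuring 2.42 Å. The forecast of 2.35 Å for C2-O9 is 0.07 Å shorter than the calculated value and counts as a hit. For a sense of scale, the closed ring has C7-C1 measuring 1.52 Å at the product end of the path and C2-O9 measuring 1.40 Å.

How far have the bonds come by the top of the climb? By bond order is meant the Wiberg bond order in the IAO basis, by charge the IAO charge, at B3LYP-D3(BJ)/def2-SVP. C7-C1 has made 42% of its change in bond order at the transition state, and C2-O9 has made 11% of its change in bond order. By bond order, the guess that C7-C1 would be past the halfway point of its formation does not hold. On average the two forming bonds stand at 26% of their change in bond order. The two old ketene bonds appear as C7-C2 with a bond order of 1.26 and C1-O9 with a bond order of 1.63. The blind forecast that the transition state would be central does not hold: this is an early transition state. Along the path the bonds change in one stage, with a synchronicity of 0.42 at the transition state.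

Which partner gives and which takes? Partner B has given up 0.35 e of charge at the transition state, and partner A has taken up 0.35 e of charge at the transition state. On the frontier orbitals, the gap from the HOMO of partner A to the LUMO of partner B at B3LYP-D3(BJ)/def2-SVP, 4.6 eV, is larger than the gap from the HOMO of partner B to the LUMO of partner A at B3LYP-D3(BJ)/def2-SVP, 4.0 eV.

What remains is the energy of the step. Energies are given in electronic energy with zero-point energy at ωB97M-V/def2-TZVP//B3LYP-D3(BJ)/def2-SVP in the gas phase, unless something else is named, and a barrier is counted from the complex of the two partners. The whole path carries a reaction energy in electronic energy with zero-point energy between the minima at the two ends of the path at ωB97M-V/def2-TZVP//B3LYP-D3(BJ)/def2-SVP in the gas phase that comes to -39.5 kcal/mol. And the height of the climb, which you have been waiting for? With the saddle point and the minima on both sides kept as optimised at B3LYP-D3(BJ)/def2-SVP, the barrier in electronic energy with zero-point energy above the complex of the two partners in the gas phase comes to 15.3 kcal/mol at B3LYP-D3(BJ)/def2-SVP, 13.0 kcal/mol at B3LYP-D3(BJ)/6-31G(d), 12.7 kcal/mol at PBE0-D3(BJ)/def2-SVP, 18.0 kcal/mol at ωB97X-D/def2-TZVP and 16.2 kcal/mol at ωB97M-V/def2-TZVP. The blind forecast of 27.0 kcal/mol for the barrier in electronic energy with zero-point energy above the complex of the two partners at ωB97M-V/def2-TZVP//B3LYP-D3(BJ)/def2-SVP in the gas phase lies 10.8 kcal/mol over the calculated value.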